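How high is the barrier of the step `CC[C:2](O)=[O:3].C[CH2:4][CH:5](C)[NH2:9]>>[H]/[N:9]=[CH:5]\C.CC[C:2](O)([OH:3])[CH2:4]C`, how long are the bonds that break and form at the transition state, and where on the path does that transition state lie?

Seeing the structures, the forecaster pictured a concerted transfer through a ring of six atoms. It reasoned that the ethyl carbon C4 would move from C5 to C2, while H9 would move from N9 to O3. The forecaster thought of this as a group-transfer process with an alkyl carbon as the migrating group. It reasoned that carbon would have to pass between two partners with directional orbitals, and that nothing in the structures should avoid this cost. The forecaster judged that the carboxyl group would help a little, since O3 should take the proton and C2 should attract the incoming alkyl fragment. It concluded that the cost of the alkyl migration would govern the barrier. The forecaster reasoned that one carbon-carbon bond would be traded for another, so that the two sides should be close in energy and the transition state central. It guessed a value for the barrier and a length for each of C5-C4 and H9-O3.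

Partner A is `C[CH2:4][CH:5](C)[NH2:9]`, which bears C4, C5, H9 and N9, and partner B is `CC[C:2](=[O:3])O`, which bears C2 and O3. As drawn, C4-C2 forms and C5-C4 breaks, H9-O3 forms and N9-H9 breaks, C2-O3 drops to a single bond and C5-N9 rises to a double bond.

Take the carbon that moves. The bond between C5 and C4 runs from C5-C4 measuring 1.54 Å at the reactant end of the path to C5-C4 measuring 2.51 Å at the transition state. The forecast of 2.15 Å for C5-C4 was 0.36 Å too short. On the oxygen side, the link that H9 makes to O3 ends as H9-O3 measuring 0.98 Å at the product end of the path and stands as H9-O3 measuring 1.43 Å at the transition state. The forecast of 1.25 Å for H9-O3 was 0.18 Å too short. For the other two bonds of the ring, the optimised structure has C4-C2 measuring 2.23 Å and N9-H9 measuring 1.10 Å.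

Now the height of the step. The level is ωB97M-V/def2-TZVP//B3LYP-D3(BJ)/def2-SVP in the gas phase and the energies are given in electronic energy, unless something else is named; a barrier is counted from the separated molecules. The energy divides by partner: the 88.5 kcal/mol of electronic energy to distort partner A, the 20.7 kcal/mol of electronic energy to distort partner B and the electronic interaction energy of -35.8 kcal/mol between them add up to the barrier of 73.4 kcal/mol in electronic energy above the separated molecules at B3LYP-D3(BJ)/def2-SVP in the gas phase. For the height itself, on the geometries optimised at B3LYP-D3(BJ)/def2-SVP, the saddle point's and those of the minima on both sides, the barrier in electronic energy above the separated molecules in the gas phase comes to 73.4 kcal/mol at B3LYP-D3(BJ)/def2-SVP, 83.2 kcal/mol at M06-2X/def2-TZVP and 84.0 kcal/mol at ωB97M-V/def2-TZVP. The blind forecast of 66.0 kcal/mol for the barrier in electronic energy above the separated molecules at ωB97M-V/def2-TZVP//B3LYP-D3(BJ)/def2-SVP in the gas phase was 18.0 kcal/mol too low.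

What remains is how far each bond has come. Bond orders are Wiberg bond orders in the IAO basis and charges are IAO charges, at B3LYP-D3(BJ)/def2-SVP. For the bond leaving C5, C5-C4 has made 74% of its change in bond order at the transition state, and for the new bond to C2, C4-C2 has made 45% of its change in bond order. On the side of the hydrogen, N9-H9 has made 32% of its change in bond order, and H9-O3 has made 29% of its change in bond order. The two bonds that change their order stand at a bond order of 1.56 for C5-N9 and a bond order of 1.40 for C2-O3. Between the partners, partner A has given up 0.24 e of charge at the transition state, and partner B has taken up 0.24 e of charge at the transition state. Over the ring as a whole, the four forming and breaking bonds have made 45% of their change in bond order on average at the transition state. The blind forecast that the transition state would be central holds: the saddle point is central.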